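What can be read off the drawings before any energy is asked for? In `C=C[C:2]#[N+:5][O-:1]` the carbon C2 bears a vinyl group and is joined through N5 to the terminal oxygen O1. In `O=C1C=C(Cl)C(=O)[CH:4]=[CH:9]1` the atoms C4 and C9 each carry one hydrogen, and each has a carbonyl carbon as its neighbour; the chlorine stands on the other double bond of the ring. The C2-C9 bond forms and the O1-C4 bond forms, and the product is `C=CC1=NO[C@H]2C(=O)C(Cl)=CC(=O)[C@@H]12`. The reacting atoms form a ring of five atoms at the transition state.

What would one say of the height of the saddle point from the drawings alone? The forecaster reasoned that a double bond flanked by two carbonyl groups should be a willing partner for the dipole. It thought that the remote chlorine would change little and would leave the site of attack open. The forecaster assumed that the flat ring would need little distortion, so that the climb should be an easy one. For the reaction energy it reasoned that two pi bonds would be traded for two sigma bonds, with some of the gain expected to go with the interrupted conjugation of the ring.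

A number means nothing until its convention is fixed: the level is ωB97M-V/def2-TZVP//B3LYP-D3(BJ)/def2-SVP in the gas phase and the energies are given in electronic energy, unless something else is named; a barrier is counted from the separated molecules. For this saddle point the calculation gives an 8.8 kcal/mol barrier in electronic energy above the separated molecules at ωB97M-V/def2-TZVP//B3LYP-D3(BJ)/def2-SVP in the gas phase. On the height of the climb, the blind forecast of 9.5 kcal/mol for the barrier in electronic energy above the separated molecules at ωB97M-V/def2-TZVP//B3LYP-D3(BJ)/def2-SVP in the gas phase lies 0.7 kcal/mol over the calculated value and counts as a hit. The two sides are separated by a reaction energy in electronic energy between the separate, relaxed molecules of the two sides at ωB97M-V/def2-TZVP//B3LYP-D3(BJ)/def2-SVP in the gas phase that comes to -42.4 kcal/mol. The blind forecast of -43.0 kcal/mol for the reaction energy in electronic energy between the separate, relaxed molecules of the two sides at ωB97M-V/def2-TZVP//B3LYP-D3(BJ)/def2-SVP in the gas phase lies 0.6 kcal/mol under the calculated value and counts as a hit.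

How firmly does the barrier stand once the level is changed on the same geometries? Set side by side, the barrier in electronic energy above the separated molecules in the gas phase, always with the saddle point and the minima on both sides as optimised at B3LYP-D3(BJ)/def2-SVP, comes to 3.8 kcal/mol at B3LYP-D3(BJ)/def2-SVP, 7.5 kcal/mol at B3LYP-D3(BJ)/def2-TZVP, 9.5 kcal/mol at ωB97X-D/6-311+G(d,p), 7.6 kcal/mol at ωB97X-D/def2-SVP and 8.8 kcal/mol at ωB97M-V/def2-TZVP. Against the geometry's own level each step can be taken singly. With the basis alone exchanged, in electronic energy in the gas phase, the change from B3LYP-D3(BJ)/def2-SVP to B3LYP-D3(BJ)/def2-TZVP//B3LYP-D3(BJ)/def2-SVP raises the barrier, counted from the separated molecules, by 3.7 kcal/mol. With the functional alone exchanged, in electronic energy in the gas phase, the change from B3LYP-D3(BJ)/def2-SVP to ωB97X-D/def2-SVP//B3LYP-D3(BJ)/def2-SVP raises the barrier, counted from the separated molecules, by 3.8 kcal/mol. With both exchanged, in electronic energy in the gas phase, the change from B3LYP-D3(BJ)/def2-SVP to ωB97X-D/6-311+G(d,p)//B3LYP-D3(BJ)/def2-SVP raises the barrier, counted from the separated molecules, by 5.7 kcal/mol.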